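What bonds change in `O=[C:4]1[CH2:6][C@@:7](c2cccc(Cl)c2)(C(F)(F)F)[O:3]1>>O=[C:4]=[O:3].FC(F)(F)[C:7](c1cccc(Cl)c1)=[CH2:6]`, and how high is the barrier of that step?

The step drawn here, read from left to right, is a loss of carbon dioxide from a beta-lactone ([2+2] cycloreversion to an alkene).

C6-C4 and C7-O3 are the bonds that break, and no bond forms between atoms that are apart in the reactant. C6-C4 joins two carbons, C7-O3 joins a carbon to an oxygen, and the two bonds share no atom. The reactant holds a four-membered lactone ring made up of O3, C4, C6 and C7. C4 is the carbonyl carbon of that lactone and carries a doubly bonded oxygen without a label. C6 is a methylene group with two hydrogens. C7 is the stereocentre of the reactant, and beyond its ring bonds it bears a trifluoromethyl group and a phenyl ring with chlorine meta to the point of attachment. O3-C4 rises to a double bond, and C4 then stands between two doubly bonded oxygens in carbon dioxide. C6-C7 rises to a double bond in the other product, an alkene with a terminal methylene end at C6 and both substituents on C7. C7 is no stereocentre in that alkene. One neutral molecule on the left gives two neutral molecules on the right.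

Barriers are heights above the reactant at its lowest located minimum; the level is B3LYP-D3(BJ)/def2-SVP throughout, and the kind of energy is electronic; the structures are the gas-phase ones throughout, and a solvent model is laid on them in single-point calculations. The barrier of this step is 38.5 kcal/mol in the gas phase, 36.7 kcal/mol in a conductor-like polarizable continuum model of toluene: a change of -1.8 kcal/mol. Looking at all 172 counted steps of this class, the median of the shifts is -2.1 kcal/mol, and -3.5 kcal/mol to -0.3 kcal/mol is the span of eight in ten; this step belongs to those counted and lies within that span. If a further step of this class is in question, the barrier in the gas phase less 2.1 kcal/mol serves as the estimate of the one in the conductor-like model of toluene, the margin being 1.8 kcal/mol, the farthest that the span runs from its median; no error of a continuum model is in that margin, only the spread of the shift; the margin of this class is larger than half of its median shift (1.8 kcal/mol against 2.1 kcal/mol): in eight of ten counted steps the barrier shifts the same way, by -3.5 kcal/mol at one end and -0.3 kcal/mol at the other. Carried out on this step, the rule gives 38.5 kcal/mol less 2.1 kcal/mol, that is 36.4 kcal/mol; computed in the conductor-like model of toluene, the barrier is 36.7 kcal/mol, a distance of 0.3 kcal/mol, inside the margin; without the 2.1 kcal/mol of the rule the gap is 1.8 kcal/mol. This step's gas-phase barrier is better taken from ωB97M-V/def2-TZVP, which on the same geometries gives 46.5 kcal/mol.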